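A forecaster working blind had the structures, the bonds that change, the level, the medium and the question before it, and it had no number of the calculation. The reaction as drawn is `CC(C)(C)[C:3]#[N+:4][CH2-:7].C1CC1[C:9]#[CH:5]>>CC(C)(C)[C:3]1=[N:4][CH2:7][C:9](C2CC2)=[CH:5]1`. As drawn, from left to right, this step is a 1,3-dipolar cycloaddition of a nitrile ylide to an alkyne. Partner A is `[CH2-:7][N+:4]#[C:3]C(C)(C)C`, which bears C3, N4 and C7, and partner B is `[CH:5]#[C:9]C1CC1`, which bears C5 and C9. Read atom by atom, partner A has C3 carrying the tert-butyl group and joined to N4, N4 bearing the formal positive charge, and the methylene end C7 bearing the formal negative charge. In partner B, C5 is the terminal carbon with its hydrogen, and C9 is the internal carbon that carries the cyclopropyl group. The new bonds are C3-C5 and C7-C9. The product is a five-membered ring. In it a double bond joins C5 and C9, the C3-N4 triple bond has become a double bond, and C7 is a ring methylene group between N4 and C9.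

The forecaster reasoned that partner A would be high in energy and that its frontier orbitals would lie close to those of partner B. It inferred a barrier above the complex of the two partners from this closeness of the orbitals. The tert-butyl group was thought to add a small cost as partner B came up to C3. The forecaster pictured C3 as the electrophilic centre of partner A. It expected the nucleophilic terminal carbon C5 to approach C3 while the cyclopropyl ring stabilised positive character building up at C9. It judged the reach of the carbanionic C7 toward the substituted C9 to be the harder contact. The forecaster concluded that C3-C5 should be clearly the shorter of the two forming bonds at the transition state and that C7-C9 should remain long. Both forming bonds should stand distant from their final lengths, and the reaction should be strongly exothermic. The forecaster concluded that the transition state would be early.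

The calculation locates a saddle point with a single imaginary frequency of 316i cm-1. Along the path the bonds change in one stage. Of the stretching of the two forming bonds in the imaginary mode, C3-C5 makes up 30%, and of the stretching of the two forming bonds in the imaginary mode, C7-C9 makes up 70%. How long are the two forming bonds at this point? The optimised structure has C3-C5 at 2.44 Å at the transition state; the forecast of 2.20 Å for C3-C5 turned out 0.24 Å too short. At the methylene end it has C7-C9 at 2.53 Å; the forecast of 2.55 Å for C7-C9 turned out 0.02 Å too long, which counts as a hit. Side by side, C3-C5 at the transition state, 2.44 Å, is shorter than C7-C9, 2.53 Å. For scale, the path ends with C3-C5 at 1.48 Å at the product end of the path and C7-C9 at 1.51 Å.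

Bond orders give the second measure of progress. Charges are IAO charges and bond orders are Wiberg bond orders in the IAO basis, at B3LYP-D3(BJ)/def2-SVP. The two forming bonds show a C3-C5 bond order of 0.21 at the transition state and a C7-C9 bond order of 0.19. Inside the partners the same structure holds a C5-C9 bond order of 2.62 and a C7-N4 bond order of 1.45. On average the two forming bonds stand at 19% of their change in bond order, and C3-C5 and C7-C9 are about equally far along at the transition state. On the position of the saddle point along the path, the blind forecast that the transition state would be early holds: the transition state is early.

Which atoms carry the shift of charge? Partner A starts with a charge of -0.07 e on C3 at the reactant end of the path and reaches a charge of 0.04 e on C3 at the transition state. At its other end it starts with a charge of -0.30 e on C7 at the reactant end of the path and reaches a charge of -0.26 e on C7 at the transition state. Partner B runs from a charge of -0.24 e on C5 at the reactant end of the path to a charge of -0.26 e on C5 at the transition state. Its internal carbon runs from a charge of -0.03 e on C9 at the reactant end of the path to a charge of -0.07 e on C9 at the transition state. Between the partners, partner A has given up 0.11 e of charge at the transition state, and partner B has taken up 0.11 e of charge at the transition state. The forecast that positive character would build up on partner B, at C9, does not hold.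

Energies come next. What follows is electronic energy with zero-point energy at ωB97M-V/def2-TZVP on geometries from B3LYP-D3(BJ)/def2-SVP in the gas phase, with each barrier counted from the complex of the two partners, wherever nothing else is named. The frontier orbitals start the account. Partner A has the HOMO of partner A at -5.3 eV at B3LYP-D3(BJ)/def2-SVP and the LUMO of partner A at -0.2 eV at B3LYP-D3(BJ)/def2-SVP. Partner B has the HOMO of partner B at -6.8 eV at B3LYP-D3(BJ)/def2-SVP and the LUMO of partner B at 0.9 eV at B3LYP-D3(BJ)/def2-SVP. Across the pair, the gap from the HOMO of partner B to the LUMO of partner A at B3LYP-D3(BJ)/def2-SVP, 6.7 eV, is larger than the gap from the HOMO of partner A to the LUMO of partner B at B3LYP-D3(BJ)/def2-SVP, 6.2 eV. Reshaping costs energy on both sides: the electronic distortion energy of partner A at B3LYP-D3(BJ)/def2-SVP in the gas phase, 9.8 kcal/mol, is larger than that of partner B, 6.5 kcal/mol. Against this stands an electronic interaction energy of -9.9 kcal/mol between the two distorted partners at the transition state at B3LYP-D3(BJ)/def2-SVP in the gas phase. For the step as a whole the calculation has a reaction energy of -87.8 kcal/mol at ωB97M-V/def2-TZVP//B3LYP-D3(BJ)/def2-SVP in the gas phase, in electronic energy with zero-point energy, between the minima at the two ends of the path. The climb to the saddle point appears first as a barrier of 6.5 kcal/mol at B3LYP-D3(BJ)/def2-SVP in the gas phase, in electronic energy, above the separated molecules. The second figure for it is a barrier of 13.1 kcal/mol at ωB97M-V/def2-TZVP//B3LYP-D3(BJ)/def2-SVP in the gas phase, in electronic energy with zero-point energy, above the complex of the two partners; the blind forecast of 9.0 kcal/mol for the barrier in electronic energy with zero-point energy above the complex of the two partners at ωB97M-V/def2-TZVP//B3LYP-D3(BJ)/def2-SVP in the gas phase turned out 4.1 kcal/mol too low.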